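Where on its path does the saddle point of the step `C[c:6]1[n:4][n:11][cH:3][n:2][n:5]1.C[CH:9]=[CH2:7]>>C[C@:6]12[N:4]=[N:11][C@H:3]([N:2]=[N:5]1)[C@@H:9](C)[CH2:7]2` lie, and where does that place stand among the steps of its class?

Two new bonds have to be made, C6-C7 and C3-C9, and no bond breaks outright. The azine `C[c:6]1[n:4][n:11][cH:3][n:2][n:5]1` is a six-membered ring of four nitrogens and two carbons, in which C6 and C3 are separated by two nitrogens on each side: N4 and N11 on one, N5 and N2 on the other. The alkene `C[CH:9]=[CH2:7]` is propene, with its double bond between C9 and C7. The product `C[C@:6]12[N:4]=[N:11][C@H:3]([N:2]=[N:5]1)[C@@H:9](C)[CH2:7]2` is a bicycle in which three bridges of two atoms each join C6 and C3: N4 and N11, N5 and N2, C7 and C9. The step drawn here, read from left to right, is a Diels-Alder reaction of an azine with an alkene.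

C6 takes up C7, and C3 takes up C9. On the azine, C6 carries a methyl group and C3 carries a hydrogen atom. Both carbons have two ring nitrogens as neighbours: N4 and N5 at C6, N11 and N2 at C3. On the alkene, C9 carries a methyl group and a hydrogen atom, and C7 is a methylene end with two hydrogen atoms. The pairing as drawn puts the methyl-bearing C6 onto the methylene end C7, and the hydrogen-bearing C3 onto the methyl-bearing C9. In the product, C6 has four neighbours other than hydrogen: the methyl carbon, N4, N5 and C7. C3 keeps its hydrogen and has N11, N2 and C9 as its other neighbours. C9 keeps its methyl group and its hydrogen, and C7 keeps both hydrogens. The remaining bonds change as well. C7-C9 drops to a single bond. N5-N2 rises to a double bond, and N4-N11 rises to a double bond. C6-N5 and C6-N4 each drop to a single bond, and N2-C3 and N11-C3 each drop to a single bond. The drawn product has a defined configuration at C6, C3 and C9. Where the saddle point lies on the path between these structures is for the calculation to say.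

A bond's progress is the share made of its change in Wiberg bond order from end to end of the path; the energies, electronic, in the gas phase, at B3LYP-D3(BJ)/def2-SVP, count from the complex of the two partners. The barrier comes to 15.2 kcal/mol, the reaction energy to -17.1 kcal/mol. At the saddle point C6-C7 measures 2.13 Å (bond order 0.38) and C3-C9 measures 2.16 Å (bond order 0.35). 39%: so far, on the mean, the two forming bonds have come at the saddle point; over 422 steps of the class, computed alike, the median is 42%, and the middle eight tenths run from 39% to 45%: this step lies at the lower edge of that span, within a point of its end. Of these steps the half with a reaction energy of -5.7 kcal/mol or under has its saddle points at a median of 41%, the other half at 44%: in this class the bonds have come less far at the saddle points of the more downhill steps; this step is of the more downhill half. Beside two other classes computed alike, from the most downhill on, each with its median reaction energy and the median of how far the bonds have come at its saddle points: 292 steps of the kind a 1,3-dipolar cycloaddition of a nitrile imine to an alkene: -56.1 kcal/mol, 23%; 79 steps of the kind a gas-phase addition of the O-H bond of a single water or alcohol molecule across a carbonyl oxide: -31.0 kcal/mol, 27%; this step's own class, 422 steps: -5.7 kcal/mol, 42%. Within 3 points of the median of this step's class: there lie eight of ten or more of its steps, and so much a next step of the class has to allow for; less far the more downhill that next step is. At the more reliable ωB97M-V/def2-TZVP the median reaction energy for this step's class would be about -12 kcal/mol in place of -5.7 kcal/mol.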